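I read the drawing before anything else. One reactant is `C[CH-:4][NH+:1]=[CH2:8]`. C4 carries a formal negative charge, a methyl group and one hydrogen. N1 carries the formal positive charge and one hydrogen, and it is drawn with a double bond to C8, a plain methylene end. The other reactant is `N[C@H:9]1O[CH2:3]1`, a three-membered ring made of C9, C3 and an oxygen. C9 bears an amino group. C3 is a methylene carbon. The product is `C[CH:4]1[NH:1][CH2:8][CH2:3]O[CH:9]1N`, one six-membered ring.

Which bonds change? I compare the two drawings. C9-C4 forms. C3-C8 forms. C9-C3 breaks. The oxygen keeps both of its carbons, so it sits as a bridge between C9 and C3 in the new ring. The five reacting atoms C4, N1, C8, C3 and C9 make a ring at the saddle point.

What would somebody say from the structures alone? The forecaster reasoned that C9 could tolerate positive charge thanks to its amino group and the ring oxygen. It thought of C4 as the natural nucleophile. The forecaster pictured C4 attacking C9 in a displacement-like manner, with C9-C3 as the departing bond. It reasoned that electron density would thereby pile up on C3, which would then reach toward C8. The forecaster therefore expected C9-C3 to be stretched well beyond a normal single bond at the saddle point, and it expected C3-C8 to remain a long contact. It concluded that the breaking of C9-C3 should stand further along than the making of C3-C8.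

Now the geometry. The calculation gives lengths of 2.48 Å for C9-C4 and 2.18 Å for C3-C8 and 1.82 Å for C9-C3 at the transition state. On the breaking bond, the forecast of 2.00 Å for C9-C3 came out 0.18 Å too long. On the ring-closing contact, the forecast of 2.45 Å for C3-C8 came out 0.27 Å too long.

How far has each bond come? I need a definition for that: by bond order is meant the Wiberg bond order in the IAO basis, by charge the IAO charge, at B3LYP-D3(BJ)/def2-SVP on the data set's geometries. With it, C9-C3 has made 42% of its change in bond order at the transition state, and C3-C8 has made 40% of its change in bond order. For the third bond, C9-C4 has made 30% of its change in bond order. On the pair that was compared: the blind forecast that C9-C3 would be further along than C3-C8 at the transition state does not hold: C9-C3 and C3-C8 are about equally far along at the transition state. The calculation also gives a synchronicity of 0.90 at the transition state. Where does the saddle point stand between the two sides? The calculation says that on average the three forming and breaking bonds stand at 37% of their change in bond order at the transition state, and the saddle point is early.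

I look at the two bonds to nitrogen as well. The calculation gives a C4-N1 bond order of 1.31 at the transition state and a C8-N1 bond order of 1.26.

Is there charge on the carbons that the forecaster's picture turned on? The calculation finds C9 with a charge of 0.08 e and C3 with a charge of -0.08 e.

Only now the energies. The forecaster reasoned that cleaving a carbon-carbon bond would be costly. It thought that the opening of the small ring, the reactivity of the charged partner and the amino group would each reduce that cost. The convention comes next: the level is B3LYP-D3/TZVP in the gas phase and the energies are given in electronic energy, unless something else is named; a barrier is counted from the separate reactants, each as the data set optimised it on its own. The energies are the RGD1 data set's own, at B3LYP-D3/TZVP; the set assigned the saddle point to this reaction with a trained classifier and reports no path followed from it at a DFT level; bond orders and charges are ours, at B3LYP-D3(BJ)/def2-SVP on the data set's geometries. The climb comes out as a 45.7 kcal/mol barrier in electronic energy at B3LYP-D3/TZVP in the gas phase (above the separate reactants, each as the data set optimised it on its own). On its height, the blind forecast of 32.0 kcal/mol for the barrier in electronic energy at B3LYP-D3/TZVP in the gas phase (above the separate reactants, each as the data set optimised it on its own) came out 13.7 kcal/mol too low. How do the two sides compare? The calculation gives a reaction energy of -68.0 kcal/mol in electronic energy at B3LYP-D3/TZVP in the gas phase (between the molecules of the two sides, each as the data set optimised it on its own). For the way back the calculation gives a reverse barrier of 113.7 kcal/mol in electronic energy at B3LYP-D3/TZVP in the gas phase (above the product as the data set optimised it on its own).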